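Given the step `COc1ccc([N@H+:4](C)[BH3-:6])cc1.[CH2:2]=[O:5]>>COc1ccc([N:4](C)[BH2:6])cc1.[CH3:2][OH:5]`, the forecaster thought of one cyclic arrangement in which boron would pass H6 to carbon and nitrogen would pass H4 to oxygen. As drawn, from left to right, this step is a transfer of two hydrogens from an amine borane to a carbonyl group. Partner A is `[BH3-:6][N@@H+:4](C)c1ccc(OC)cc1`, which bears H4, H6, N4 and B6, and partner B is `[CH2:2]=[O:5]`, which bears C2 and O5. In partner A, N4 bears a methyl group, a para-methoxyphenyl ring, H4 and the boron atom B6, and it carries the positive formal charge. B6 bears H6 and two further hydrogens, and it carries the negative formal charge. Partner B has C2 doubly bonded to O5, with two hydrogens on C2. As drawn, H4-N4 and B6-H6 break, H4-O5 and H6-C2 form, and C2-O5 drops to a single bond. In `[BH2:6][N:4](C)c1ccc(OC)cc1`, N4 still bears the methyl group, the ring and B6, and neither N4 nor B6 has a formal charge. In `[CH3:2][OH:5]`, the former H6 stands on C2 and the former H4 stands on O5.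

The forecaster reasoned that formaldehyde would be the most electrophilic carbonyl and would take a hydride at carbon readily. It reasoned that the methoxy group would push electron density into the ring and that the boron end should stay reasonably hydridic. The forecaster argued that H4-N4 would be fairly acidic and that the proton transfer should come easily. The forecaster concluded that two bonds breaking in concert would keep the barrier from vanishing. At the saddle point the hydride should stand about midway between boron and carbon. H4 should stay mostly on nitrogen, and it should already be clearly engaged with oxygen. The forecaster judged the two forming distances to be close, with H4-O5 slightly shorter. The forecaster assumed that both transfers would be roughly midway and that the reaction would be exothermic but not strongly so. The transition state should then be central, neither clearly early nor late.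

Now the calculation. Energies are given in electronic energy at ωB97M-V/def2-TZVP//B3LYP-D3(BJ)/def2-SVP in the gas phase and a barrier is counted from the separated molecules, unless something else is named. By bond order is meant the Wiberg bond order in the IAO basis, by charge the IAO charge, at B3LYP-D3(BJ)/def2-SVP. The frontier orbitals of the two molecules come first, with the HOMO of partner A at -6.4 eV at B3LYP-D3(BJ)/def2-SVP and the LUMO of partner B at -1.3 eV at B3LYP-D3(BJ)/def2-SVP. The gap from the HOMO of partner A to the LUMO of partner B at B3LYP-D3(BJ)/def2-SVP, 5.1 eV, is smaller than the gap from the HOMO of partner B to the LUMO of partner A at B3LYP-D3(BJ)/def2-SVP, 6.6 eV. The saddle point that connects the two sides carries a single imaginary frequency of 557i cm-1. The path has a single stage. Overall the step comes with a reaction energy of -26.9 kcal/mol at ωB97M-V/def2-TZVP//B3LYP-D3(BJ)/def2-SVP in the gas phase, in electronic energy, between the separate, relaxed molecules of the two sides.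

How high is the path? It passes over a barrier of 2.7 kcal/mol at ωB97M-V/def2-TZVP//B3LYP-D3(BJ)/def2-SVP in the gas phase, in electronic energy, above the separated molecules. The blind forecast of 17.0 kcal/mol for the barrier in electronic energy above the separated molecules at ωB97M-V/def2-TZVP//B3LYP-D3(BJ)/def2-SVP in the gas phase turned out 14.3 kcal/mol too high.

What do the two travelling hydrogens look like at the saddle point? For H6, the bond to boron shows B6-H6 at 1.22 Å at the reactant end of the path and B6-H6 at 1.37 Å at the transition state. The carbon side of the same transfer shows H6-C2 at 1.11 Å at the product end of the path and H6-C2 at 1.40 Å at the transition state. The forecast of 1.48 Å for H6-C2 turned out 0.08 Å too long, which counts as a hit. For H4, the bond to nitrogen shows H4-N4 at 1.03 Å at the reactant end of the path and H4-N4 at 1.12 Å at the transition state. The oxygen side of this transfer shows H4-O5 at 0.97 Å at the product end of the path and H4-O5 at 1.41 Å at the transition state. The forecast of 1.45 Å for H4-O5 turned out 0.04 Å too long, which counts as a hit.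

The charges on the reacting atoms come next, each pair running from the reactants to the saddle point. Boron carries -0.36 e on B6 at the reactant end of the path and -0.17 e on B6 at the transition state. The hydrogen in transit to carbon carries -0.04 e on H6 at the reactant end of the path and 0.04 e on H6 at the transition state. The carbonyl carbon carries 0.16 e on C2 at the reactant end of the path and 0.05 e on C2 at the transition state. The carbonyl oxygen carries -0.36 e on O5 at the reactant end of the path and -0.54 e on O5 at the transition state.

The motion across the saddle point is spread over all four bonds. Of the stretching of the four forming and breaking bonds in the imaginary mode, H6-C2 makes up 47%. Of the stretching of the four forming and breaking bonds in the imaginary mode, H4-O5 makes up 23%. The bond orders at the same point give a second view of the structure. The bond order of H6-C2 at the transition state, 0.42, is larger than that of H4-O5, 0.25. The bond order of H4-N4 at the transition state, 0.62, is larger than that of B6-H6, 0.52. The heavy atoms show a C2-O5 bond order of 1.41 at the transition state and a B6-N4 bond order of 0.87.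

How far has each bond come? H6-C2 has covered 44% of the way to its product bond order, and B6-H6 has covered 47% of the way to its product bond order. H4-O5 has covered 24% of the way to its product bond order, and H4-N4 has covered 24% of the way to its product bond order. Along the path H4-O5 and H4-N4 change together. The step as a whole has a synchronicity of 0.80 at the transition state. On average the four forming and breaking bonds stand at 35% of their change in bond order at the transition state. The blind forecast that the transition state would be central does not hold: the transition state is early.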